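Here is the step as drawn, with labels on the reacting atoms: `Fc1ccc([C:2]2=[CH:9][CH2:5]O[CH2:4]2)cc1>>Fc1ccc(-[c:2]2[cH:9][cH:5]o[cH:4]2)cc1.[H][H]`. The step drawn here, read from left to right, is a loss of dihydrogen from a five-membered ring (a 1,4-elimination across the ring).

The reactant is a dihydrofuran, a five-membered ring of four carbons and one oxygen. Its one ring double bond runs between C2 and C9, and C2 bears a fluorophenyl group. The two reacting carbons, C4 and C5, are both methylene carbons, and the ring oxygen sits on each of them. C2, with its fluorophenyl group, stands next to C4, and C9, a ring carbon with one hydrogen, stands next to C5. Of the two hydrogens on C5, H5 is the one that departs, and of the two on C4, H4 is the one that departs.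

The product side holds two molecules: a furan bearing the fluorophenyl group on C2, and a molecule of dihydrogen made up of H5 and H4. The H5-C5 bond breaks and the C4-H4 bond breaks. The one new bond is H5-H4, which links two hydrogens that start out on separate ring carbons. In the ring, C2-C4 gains double-bond character and C5-C9 gains double-bond character, while C9-C2 drops to a single bond. C4 and C5 each carry one hydrogen in the furan.

Energies, geometries and harmonic frequencies alike come from B3LYP-D3(BJ)/def2-SVP, gas phase; in this class one molecule becomes two; a reaction energy here is the product side's energy less the reactant side's, taken between the separate, relaxed molecules of the two sides. A correction of -7.7 kcal/mol leads from this step's reaction energy of 13.8 kcal/mol in electronic energy to 6.1 kcal/mol with zero-point energy. The correction is a change in zero-point energy, the energy that every vibration keeps even at absolute zero: two molecules made from one have fewer vibrations together than the one had. Across all classes, over 8,144 computed steps in which one molecule becomes two (none larger than 24 non-hydrogen atoms), the correction has a median of -3.8 kcal/mol, and four in five lie between -5.0 kcal/mol and -2.4 kcal/mol; for any such step of a class not counted here: take 3.8 kcal/mol off its electronic reaction energy; margin 1.4 kcal/mol. Among 210 counted steps of this class the median correction is -7.7 kcal/mol; -8.9 kcal/mol to -7.6 kcal/mol holds four in five; this step lies inside that range. Knowing the class sharpens the estimate: take 7.7 kcal/mol off the electronic reaction energy of a further step to reach the one with zero-point energy, margin 1.2 kcal/mol, that range's farthest reach from its median; the two margins come from how far the corrections scatter; the error of the level itself is in neither. Worked on this step, the rule by the count of molecules gives 10.0 kcal/mol; computed: 6.1 kcal/mol; 3.9 kcal/mol apart, outside the count's margin of 1.4 kcal/mol. The class's rule on this step: 13.8 kcal/mol less 7.7 kcal/mol gives 6.1 kcal/mol, which is the computed value to the tenth; the nearer estimate is the class's.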